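Notes to self on a fragmentation. What the forecaster could see: the drawn reactant `CCCC(C)(C=O)C(C)=O`, the two drawn products `C=C(C)C(C)=O` and `CCC=O`, the list of bonds that change, and what was being asked. What it had no access to: any length, bond order, charge or energy of the calculation.

The labelled reaction is `CC(=O)[C:3](C)([CH:8]=O)[CH2:7][CH2:6]C>>CC(=O)[C:3](C)=[CH2:7].C[CH2:6][CH:8]=O`. Reading the drawing myself: C3 is the quaternary carbon of the reactant. It bears the acetyl group, a methyl group, the formyl carbon C8 and the methylene C7 of the propyl chain, and C6 is the next carbon of that chain. Set against the products, C6-C8 forms, C6-C7 breaks and C8-C3 breaks. C3-C7 rises to a double bond in the enone product. The reacting atoms C3, C7, C6 and C8 make a ring of four atoms at the transition state.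

Now the forecast. The forecaster reasoned that handing a carbon group across a saturated carbon-carbon bond through four centres is intrinsically costly. It reasoned that no heteroatom lone pair is at hand to stabilise the ring of partial bonds. The pi system of the migrating carbonyl carbon was expected to take up some electron density and soften the cost somewhat compared with a plain alkyl shift. The acetyl group on C3 was expected to delocalise whatever character develops there as C8-C3 stretches. Even with that help, the forecaster expected a barrier well above ordinary pericyclic values. For the geometry, the forecaster pictured a fairly symmetric ring of partial bonds, and it expected the forming C6-C8 to be slightly longer than the breaking C6-C7. The forecaster thought bond making and bond breaking would balance, and it reasoned that the transition state should therefore be central.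

Bond orders (Wiberg, IAO basis) and IAO charges are ours, at B3LYP-D3(BJ)/def2-SVP on the geometries of the RGD1 data set. The saddle point and the energies are that set's own: electronic energies at B3LYP-D3/TZVP in the gas phase, each side as the set optimised it, each molecule on its own. The set assigned the saddle point to this reaction with a trained classifier, and it reports no path followed from it at a DFT level.

Geometry of the ring comes up front. For the new bond, the optimised saddle point has C6-C8 at 2.05 Å at the transition state. The forecast of 2.20 Å for C6-C8 came out 0.15 Å too long, which counts as a hit. For the chain bond the same structure has C6-C7 at 2.27 Å. On that distance: the forecast of 2.12 Å for C6-C7 came out 0.15 Å too short, which counts as a hit. The guess that C6-C8 would be slightly longer than C6-C7 did not hold, though: C6-C8 is the shorter. The third contact of the ring is C8-C3 at 1.87 Å.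

Next question: how far has each bond come in bond order? C6-C8 has made 42% of its change in bond order, and C6-C7 has made 68% of its change in bond order. C8-C3 has made 50% of its change in bond order. For C3-C7 the calculation finds a C3-C7 bond order of 1.19. On average the three forming and breaking bonds stand at 54% of their change in bond order. As to where that puts the saddle point, the blind forecast that the transition state would be central holds: the saddle point is central.

Then the energies. Between the two sides lies a 15.4 kcal/mol reaction energy. The way back has a 65.7 kcal/mol reverse barrier above the separate products. In the forward direction the computed result is a barrier above the reactant that comes to 81.1 kcal/mol. Verdict for my calibration list: the blind forecast of 62.0 kcal/mol for the barrier came out 19.1 kcal/mol too low.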